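`C[C:8](=[O:9])[CH:6]=[C:2]=[O:10].FC(F)(F)[C:4]#[CH:5]>>C[c:8]1[o:9][c:4](C(F)(F)F)[cH:5][c:2](=[O:10])[cH:6]1`

`C[C:8](=[O:9])[CH:6]=[C:2]=[O:10].Clc1ccc([C:4]#[CH:5])cc1>>C[c:8]1[o:9][c:4](-c2ccc(Cl)cc2)[cH:5][c:2](=[O:10])[cH:6]1`

Taken from left to right as drawn, each of the two reactions is a [4+2] cycloaddition of an alpha-oxoketene with an alkyne to a 4H-pyran-4-one.

Both the trifluoromethyl member and the 4-chlorophenyl member begin with the same alpha-oxoketene. It is an acetyl group, with carbonyl carbon C8 and oxygen O9, joined to C6; C6 is doubly bonded to the ketene carbon C2, which carries O10. Beside it on the left-hand side of each reaction stands a terminal alkyne, with C4 triple-bonded to C5 and a hydrogen on C5. The right-hand side of each reaction holds one molecule, a six-membered ring made of O9, C4, C5, C2, C6 and C8, with the methyl group on C8 and O10 on C2 as a carbonyl oxygen.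

Two bonds stand on the right-hand side that the left-hand side lacks: O9-C4 and C2-C5. No connection between two atoms is gone. Among the bonds already there, O9-C8 drops to a single bond, C6-C2 drops to a single bond and C8-C6 rises to a double bond. C4-C5, triple on the left-hand side, is a double bond on the right-hand side.

The one group that is changed sits on C4. The trifluoromethyl member has a trifluoromethyl group there. The 4-chlorophenyl member has a 4-chlorophenyl group, joined through a ring carbon, with the chlorine para to that carbon. On the left-hand side the group stands on the alkyne carbon C4; on the right-hand side it stands on that same atom, now a ring carbon bonded to O9. The group is thus on an atom of the new bond O9-C4, and next to C5, an atom of the new bond C2-C5.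

Right-hand side less left-hand side, taken between the separate, relaxed molecules of the two sides: that is either member's reaction energy; lower means more negative or less positive, and a lower member is named only where the two differ by more than 1.0 kcal/mol; only the kind of energy changes; level and medium stay B3LYP-D3(BJ)/def2-SVP and the gas phase; the structures of reactants and products were optimised once, at B3LYP-D3(BJ)/def2-SVP, and their harmonic frequencies come from that level too; in the free energies the temperature is 298.15 K and each molecule is an ideal gas at 1 atm; two molecules end as one in both reactions: translation and rotation are given up for vibration, a loss of entropy that the free energy counts and the electronic energy does not.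

The reaction energies in electronic energy are -66.6 kcal/mol (the trifluoromethyl member) and -64.0 kcal/mol (the 4-chlorophenyl member), so that the trifluoromethyl member lies 2.6 kcal/mol lower.

The trifluoromethyl member's reaction energy in free energy amounts to -47.5 kcal/mol, the 4-chlorophenyl member's to -45.1 kcal/mol; the difference comes to 2.4 kcal/mol, and the lower value belongs to the trifluoromethyl member.

The difference, the 4-chlorophenyl member's reaction energy less the trifluoromethyl member's, is itself a reaction energy: that of a formal exchange, the 4-chlorophenyl member's reaction run forwards and the trifluoromethyl member's run backwards.

The step from electronic energy to free energy changes the reaction energy of the trifluoromethyl member by +19.1 kcal/mol and that of the 4-chlorophenyl member by +18.9 kcal/mol; the difference between the two changes by 0.2 kcal/mol, from +2.6 kcal/mol to +2.4 kcal/mol.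

For 335 counted pairs from 231 reactions of the class, this change of the kind of energy shifts a reaction energy by 18.8 kcal/mol and the difference within a pair by 0.5 kcal/mol, median sizes; in eight pairs out of ten the difference changes by at most 1.1 kcal/mol; a lower member can be named in electronic energy in 218 pairs: in free energy the same member is lower in 202, the other in none, and the call is too close in 16; the pairs counted for the class include this pair.

For one more pair from the class, no correction is applied: the difference in electronic energy is taken over in free energy, and eight times out of ten that misses by 1.1 kcal/mol or less; in 202 of the 218 ranked pairs the lower member stays the same; a difference changes by 0.5 kcal/mol in the median, a reaction energy on its own shifts by 18.8 kcal/mol: at least twice as much; the counts compare one setting with the other and give no verdict on the harmonic treatment.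

The rule, applied to this pair, misses by 0.2 kcal/mol, within the 1.1 kcal/mol allowed; the ranking is the same both times: the trifluoromethyl member lies lower in electronic energy and in free energy.

How often such an estimate holds was counted on some computed cases of the class; for further cases it may hold less often.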